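The forecaster could see the drawn structures, the list of bonds that change, the level, the medium and the question put to it. It could see no number of the calculation: no energy, no distance, no bond order, no charge.

The step as drawn is `CC(=O)N(C)c1cc[c:9]([N+:6]#[C-:2])cc1>>CC(=O)N(C)c1cc[c:9]([C:2]#[N:6])cc1`. As drawn, from left to right, this step is a rearrangement of an isocyanide to a nitrile.

What can be read off the drawing? On the left the ring carbon C9 carries N6, and N6 is joined by a triple bond to the terminal carbon C2, with a formal plus charge on N6 and a formal minus charge on C2. On the right C9 carries C2, and C2 is joined by a triple bond to N6, with no formal charges left in that group. C9-C2 forms and C9-N6 breaks. Both changing bonds meet at C9, so the event is a change of partner for that one ring carbon. N6 and C2 stay joined on both sides of the arrow. Para to C9 the ring carries a nitrogen that bears a methyl group and an acetyl group, and this group is the same on both sides. The drawing gives no height for the barrier and no distance at the top of it.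

What should the top of the path look like? The forecaster pictured C9 sliding along the intact unit of N6 and C2 through a roughly triangular arrangement. It reasoned that C9 would sit almost symmetrically between those two atoms. The forecaster argued that the strongly exothermic shift should leave C9-C2 somewhat longer than C9-N6. From this bridging it concluded that the transition state should be central.

How high should the climb be? The forecaster expected a value in the usual range for isomerizations of aryl isocyanides. It thought the moderate donor strength of the para acetamido group should trim that value slightly. It judged the influence of that remote group to be small.

How high is the climb in the calculation? Energies are given in electronic energy at ωB97M-V/def2-TZVP//B3LYP-D3(BJ)/def2-SVP in the gas phase, unless something else is named, and a barrier is counted from the reactant at its lowest located minimum. The rearrangement meets a barrier of 37.1 kcal/mol in electronic energy above the reactant at its lowest located minimum at ωB97M-V/def2-TZVP//B3LYP-D3(BJ)/def2-SVP in the gas phase. The blind forecast of 34.0 kcal/mol for the barrier in electronic energy above the reactant at its lowest located minimum at ωB97M-V/def2-TZVP//B3LYP-D3(BJ)/def2-SVP in the gas phase was 3.1 kcal/mol too low. The step as a whole carries a reaction energy in electronic energy between the separate, relaxed molecules of the two sides at ωB97M-V/def2-TZVP//B3LYP-D3(BJ)/def2-SVP in the gas phase that comes to -19.9 kcal/mol.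

Does anything lie between the two ends? The path runs in one stage. The motion that shifts C9 has a single imaginary frequency of 388i cm-1. C9-N6 makes up 84% of the stretching of the two forming and breaking bonds in the imaginary mode. C9-C2 makes up 16% of the stretching of the two forming and breaking bonds in the imaginary mode.

Next come the distances of the two bonds. The breaking bond begins with a C9-N6 distance of 1.38 Å at the reactant end of the path. The stretch then reaches a C9-N6 distance of 1.79 Å at the transition state. The forecast of 1.76 Å for C9-N6 was 0.03 Å too short, which counts as a hit. The forming bond ends its course with a C9-C2 distance of 1.43 Å at the product end of the path. Its course passes through a C9-C2 distance of 1.63 Å at the transition state. The forecast of 1.85 Å for C9-C2 was 0.22 Å too long.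

Where does the charge sit along the way? The charges are IAO charges and the bond orders are of Wiberg's kind, in the IAO basis, at B3LYP-D3(BJ)/def2-SVP. The calculation has C9 with a charge of 0.08 e at the reactant end of the path and C9 with a charge of 0.09 e at the transition state. The atom that stays behind in the bond being broken has N6 with a charge of -0.10 e at the reactant end of the path and N6 with a charge of -0.17 e at the transition state. The terminal carbon has C2 with a charge of -0.07 e at the reactant end of the path and C2 with a charge of -0.07 e at the transition state.

How far have the two bonds come at the top of the path? The optimised structure has C9-C2 with a bond order of 0.71 and C9-N6 with a bond order of 0.44. C9-C2 has covered 64% of the way to its product bond order. C9-N6 has covered 60% of the way to its product bond order. On average the two forming and breaking bonds stand at 62% of their change in bond order. The blind forecast that the transition state would be central does not hold: the transition state is late.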